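The forecaster saw the drawn structures, the list of bonds that change, and what was asked. It saw no energy, no length and no bond order from any calculation.

What do the structures show? The reactant is `O[C:4](O[N:2]=[CH2:6])=[O:9]`, an open chain. C4 carries a hydroxyl group, a double bond to O9 and a single bond to an oxygen that leads on to N2. N2 in turn is doubly bonded to the methylene carbon C6. The product is `O[C:4]12O[N:2]1[CH2:6][O:9]2`, a cage of two small rings that share one edge. C4-N2 forms, and C6-O9 forms. C4-O9 drops to a single bond, and C6-N2 drops to a single bond. The four reacting atoms make a ring of four in the product, and C4, N2 and the linking oxygen make a ring of three.

How high should the barrier be? The forecaster reasoned that both small rings would be costly to close and that both double bonds would have to be given up. It also thought that the joint closure of two double bonds would be disfavoured by the orbitals involved. From this it expected a step that costs energy overall and a correspondingly demanding climb.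

What lengths should the two new bonds have at the saddle point? The forecaster reasoned that the hydroxyl group and the linking oxygen would feed electron density to C4 and make it a weaker electrophile. It judged that N2 would be only a middling nucleophile. It thought that C6 would be the readier electrophile and O9 the readier nucleophile, so that the contact between these two should run slightly ahead. The forecaster held that the one-atom link between C4 and N2 would keep that distance from being long. The two guessed lengths should therefore lie close to each other.

Where along the path should the saddle point sit? The forecaster reasoned that a product so much poorer in stability than the reactant should pull the saddle point toward itself. It pictured both new bonds as largely made there.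

Now the calculation, beginning with geometry. The saddle point shows lengths of 1.91 Å for C4-N2 and 1.51 Å for C6-O9 at the transition state. For reference, the cage has C4-N2 measuring 1.46 Å at the product end of the path and C6-O9 measuring 1.44 Å.

How far has each bond come? A word on the measures: the bond orders are of Wiberg's kind, in the IAO basis and the charges are IAO charges, at B3LYP-D3(BJ)/def2-SVP. By these measures the bond order of C4-N2 at the transition state, 0.30, is smaller than that of C6-O9, 0.78. In terms of progress, C4-N2 stands at 35% of its change in bond order at the transition state, while C6-O9 stands at 85% of its change in bond order. The two former double bonds appear as C4-O9 with a bond order of 1.13 and C6-N2 with a bond order of 1.15. On the sequence, along the path C6-O9 changes before C4-N2, and the path has a single stage.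

What happens to the charges? Nitrogen goes from -0.07 e on N2 at the reactant end of the path to -0.34 e on N2 at the transition state. The methylene carbon goes from -0.12 e on C6 at the reactant end of the path to 0.05 e on C6 at the transition state.

Then the energies. The convention comes before them: unless something else is named, an energy here is an electronic energy at M06-2X/def2-TZVP on geometries from B3LYP-D3(BJ)/def2-SVP in the gas phase, and a barrier is counted from the minimum at the reactant end of the path. The calculation gives a reaction energy of 44.3 kcal/mol in electronic energy between the minima at the two ends of the path at M06-2X/def2-TZVP//B3LYP-D3(BJ)/def2-SVP in the gas phase. For the climb, the same saddle point gives a barrier in electronic energy above the minimum at the reactant end of the path in the gas phase of 65.4 kcal/mol at B3LYP-D3(BJ)/def2-SVP, 60.6 kcal/mol at ωB97M-V/def2-TZVP and 62.9 kcal/mol at M06-2X/def2-TZVP.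

The verdicts can now be taken one at a time. On the height of the climb: the blind forecast of 55.0 kcal/mol for the barrier in electronic energy above the minimum at the reactant end of the path at M06-2X/def2-TZVP//B3LYP-D3(BJ)/def2-SVP in the gas phase came out 7.9 kcal/mol too low.

On the bond that closes the ring of three: the blind forecast of 1.90 Å for C4-N2 at the transition state came out 0.01 Å too short, which counts as a hit.

On the bond between the methylene carbon and the former carbonyl oxygen: the forecast of 1.85 Å for C6-O9 came out 0.34 Å too long.

On the place of the saddle point, the calculation finds that the two forming bonds have made 60% of their change in bond order on average, and the blind forecast that the transition state would be late does not hold: the transition state is central.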